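Which bonds have to be made and broken, atom label by atom label, in `CC[C:1]#[N+:3][CH-:2]/[C:8](C(F)(F)F)=[N:9]/C>>CC[c:1]1[n:3][cH:2][c:8](C(F)(F)F)[n:9]1C`?

As drawn, from left to right, this step is a ring closure of a C-imidoyl nitrile ylide to an imidazole.

C1-N9 is the new bond: it joins the nitrile carbon C1 to the imine nitrogen N9. No bond breaks.

What becomes of the multiple bonds beside it? On the left, C1-N3 is a triple bond, C8-N9 a double bond and C2-C8 a single bond. In a Kekulé drawing of the product, C1-N3 is a double bond. In that same drawing, C8-N9 drops to a single bond and C2-C8 rises to a double bond.

What is the molecule on the left? It is an open chain and neutral overall, with two formal charges inside it: plus on N3 and minus on C2.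

What is the molecule on the right? The imidazole has a five-membered ring and no formal charges. Its ring atoms are C1, N3, C2, C8 and N9.

What sits at the reacting atoms? C1 carries an ethyl group and N9 a methyl group, and both groups are drawn at these atoms on each side. The new bond therefore links two substituted atoms. The trifluoromethyl group stands on C8, the partner of N9 in the former double bond.

A single level serves throughout, B3LYP-D3(BJ)/def2-SVP in the gas phase, for geometries and harmonic frequencies too; both reaction energies are differences between the reactant and the product, each at its lowest located minimum, product side less reactant side; throughout this class one molecule becomes another; each species counts as an ideal gas at 1 atm, 298.15 K; what is called the entropy term is minus the temperature times the change of entropy: plus where entropy is lost, minus where it is gained.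

This step has an electronic reaction energy of -63.4 kcal/mol; in free energy it stands at -58.6 kcal/mol: a correction of +4.8 kcal/mol.

Of this correction +2.1 kcal/mol is zero-point energy and thermal enthalpy and +2.7 kcal/mol the entropy term.

Leaving the class aside and counting all 17,607 computed steps in which one molecule becomes another, none larger than 26 non-hydrogen atoms, +0.1 kcal/mol is the median correction, and from -1.6 kcal/mol to +3.1 kcal/mol lie four in five; for any such step of a class not counted here the rule by the count of molecules lets the electronic reaction energy stand as the estimate; margin 3.0 kcal/mol.

Counting this class alone, 77 steps give a median correction of +4.9 kcal/mol, four in five between +3.8 kcal/mol and +5.8 kcal/mol; this step's own correction lies inside that range.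

Knowing the class sharpens the estimate: add 4.9 kcal/mol to the electronic reaction energy of a further step to reach the one in free energy, margin 1.1 kcal/mol, and at least four in five of the counted corrections lie that near the median; it is the correction's spread that the margin measures: how accurate the reaction energy is at this level is another matter.

This step by the count of molecules: -63.4 kcal/mol unchanged, against -58.6 kcal/mol from the calculation, a gap of 4.8 kcal/mol, outside the count's margin of 3.0 kcal/mol.

By the class's median, -63.4 kcal/mol plus 4.9 kcal/mol, the estimate for this step is -58.5 kcal/mol: a gap of 0.1 kcal/mol to the computed -58.6 kcal/mol, inside the class's margin of 1.1 kcal/mol; on this step the class's rule is the closer of the two. B3LYP-D3(BJ)/def2-SVP puts this step's electronic reaction energy too high: on the same geometries ωB97M-V/def2-TZVP gives -70.5 kcal/mol.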